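The forecaster thought first of a four-centre shift: a carboxyl carbon handed from one atom to another inside a small ring. The case is `C/[C:9](=[C:8](\N)[C:5](=O)O)[N:2](C)N>>C[N:2](N)[C:5](=O)O.C[C:9]#[C:8]N`. In the reactant `C/[C:9](=[C:8](\N)[C:5](=O)O)[N:2](C)N`, C8 carries an amino group and the carboxylic acid carbon C5, and C9 carries a methyl group and the hydrazine nitrogen N2. On the product side stand two molecules, `C[N:2](N)[C:5](=O)O` and `C[C:9]#[C:8]N`. Reading the drawn structures side by side, N2-C5 forms, C5-C8 breaks and N2-C9 breaks, and the link between C8 and C9 is drawn double in the reactant and triple in the product. The reacting atoms N2, C9, C8 and C5 form a ring of four atoms at the transition state.

The forecaster reasoned that such a small ring would allow only poor overlap, and that the saddle point should therefore lie high. It thought that the lone pair on N2 could attack the carbonyl carbon C5, and that this nucleophilic character would soften the barrier somewhat. Against that, the forecaster judged the alkyne product to be a high-energy species beside the alkene, and it expected the link between the enamine and the carboxyl group to be lost. From these points the forecaster concluded that the barrier would be large, and that the transition state should look like the products. For the geometry, the forecaster expected both breaking bonds to be stretched. It thought of C5-C8 as a strong bond that would break only with help from the incoming nitrogen, and it guessed the greater stretch for this one. The forecaster pictured N2-C9 as the weaker bond, with the lone pair of N2 already turning toward C5, and it guessed a somewhat smaller stretch there.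

The RGD1 data set gives the saddle point and the energies: electronic energies at B3LYP-D3/TZVP in the gas phase, each side as the set optimised it, each molecule on its own. Ours, on the set's geometries, are the bond orders (Wiberg, IAO basis) and the IAO charges, at B3LYP-D3(BJ)/def2-SVP. The set assigned the saddle point to this reaction with a trained classifier, and it reports no path followed from it at a DFT level.

The geometry of the four-membered arrangement comes before the energies. For the carbon-carbon bond of the ring that breaks, the optimised saddle point has C5-C8 measuring 1.82 Å at the transition state. The forecast of 2.10 Å for C5-C8 came out 0.28 Å too long. The nitrogen-carbon bond that breaks is the next item, and here the structure shows N2-C9 measuring 2.20 Å. On this second distance, the forecast of 2.00 Å for N2-C9 came out 0.20 Å too short. The new bond completes the set of lengths, with N2-C5 measuring 1.54 Å.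

The bond orders describe the same picture in another currency. Between the two breaking bonds, the bond order of C5-C8 at the transition state, 0.49, is larger than that of N2-C9, 0.26. The forming bond carries a bond order of 0.82 for N2-C5 at the transition state, and the fourth side of the ring carries a bond order of 2.03 for C8-C9. Expressed as shares of the change between reactant and product, N2-C5 has made 69% of its change in bond order, C5-C8 has made 49% of its change in bond order, and N2-C9 has made 75% of its change in bond order. Two comparisons are settled by these shares: N2-C5 is further along than C5-C8 at the transition state, and at the transition state, N2-C9 is further along than C5-C8. How evenly the changes are spread is summarised by a synchronicity of 0.88 at the transition state. As a single figure for the ring, on average the three forming and breaking bonds stand at 65% of their change in bond order at the transition state. As to where the saddle point stands between the two sides, the blind forecast that the transition state would be late holds: this is a late transition state.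

The energies remain. For the two products against the reactant, the data set has a reaction energy of 28.9 kcal/mol. The back reaction, in which the two product molecules recombine, faces a reverse barrier of 45.2 kcal/mol above the separate products. In the forward direction the calculation gives a barrier of 74.1 kcal/mol above the reactant. On this height, the blind forecast of 55.0 kcal/mol for the barrier came out 19.1 kcal/mol too low.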